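The forecaster thought first about which ends of the two drawn molecules would have to meet. The reaction as drawn is `CN(C)C(=O)[CH:8]=[N+:3]=[N-:9].FC(F)C[C:5]#[CH:6]>>CN(C)C(=O)[C@@H:8]1[N:3]=[N:9][CH:6]=[C:5]1CC(F)F`. As drawn, from left to right, this step is a 1,3-dipolar cycloaddition of a diazo compound to an alkyne. Partner A is `CN(C)C(=O)[CH:8]=[N+:3]=[N-:9]`, which bears N3, C8 and N9, and partner B is `[CH:6]#[C:5]CC(F)F`, which bears C5 and C6. C8 carries the dimethylamide group and is joined to N3, which is joined to N9. C5 carries the difluoroethyl group, and C6 is the terminal carbon of the triple bond. Two bonds form, C8-C5 and N9-C6, and the product holds a ring of five atoms: C8, N3, N9, C6 and C5.

A sceptic has three things to ask of these structures: how high the barrier stands, how long the two forming bonds are at the transition state, and where that state lies along the path. The forecaster reasoned from the structures alone. It reasoned that the dimethylamide group on C8 would withdraw electron density by conjugation. It thought that this would lower the occupied frontier orbital of the dipole and make partner A a weaker nucleophile. The difluoroethyl group on C5 was thought to be only inductively withdrawing and to leave the alkyne essentially unactivated. The forecaster concluded that neither partner would be strongly polarized toward the other. It judged that the barrier should lie somewhat above those of the most reactive pairs.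

The forecaster expected C8-C5 to be the shorter of the two forming bonds at the transition state, since it thought that C8 carries most of the donor character of the dipole. N9-C6 should stay the longer one, and the forecaster put a length on each. The forecaster assumed a strongly exothermic step, with two new bonds in place of two pi bonds. It concluded that the transition state should be early and both forming distances still stretched.

What does it take to reach the saddle point? The setting, unless another is named: electronic energy, ωB97M-V/def2-TZVP//B3LYP-D3(BJ)/def2-SVP, the gas phase, with a barrier measured from the separated molecules. The first figure to hand is a barrier of 14.0 kcal/mol above the separated molecules, in electronic energy at B3LYP-D3(BJ)/def2-SVP in the gas phase. The second figure is a barrier of 21.0 kcal/mol above the separated molecules, in electronic energy at ωB97M-V/def2-TZVP//B3LYP-D3(BJ)/def2-SVP in the gas phase. The blind forecast of 18.5 kcal/mol for the barrier in electronic energy above the separated molecules at ωB97M-V/def2-TZVP//B3LYP-D3(BJ)/def2-SVP in the gas phase proved 2.5 kcal/mol too low.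

Does anything lie between the two ends of the path? The path runs in one stage, and the saddle point has a single imaginary frequency of 491i cm-1. Where does the path come out? The step has a -52.9 kcal/mol reaction energy between the separate, relaxed molecules of the two sides, in electronic energy at ωB97M-V/def2-TZVP//B3LYP-D3(BJ)/def2-SVP in the gas phase.

What must the partners pay to reach the geometry of the saddle point? The electronic distortion energy of partner B at B3LYP-D3(BJ)/def2-SVP in the gas phase, 11.3 kcal/mol, is smaller than that of partner A, 23.6 kcal/mol. What do they get back? The calculation sets against this an electronic interaction energy of -20.8 kcal/mol between the two distorted partners at the transition state at B3LYP-D3(BJ)/def2-SVP in the gas phase. Which pair of frontier orbitals stands the closer? The gap from the HOMO of partner A to the LUMO of partner B at B3LYP-D3(BJ)/def2-SVP, 7.2 eV, is larger than the gap from the HOMO of partner B to the LUMO of partner A at B3LYP-D3(BJ)/def2-SVP, 5.8 eV.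

Now the geometry itself. The optimised structure has C8-C5 at 2.27 Å at the transition state. The forecast of 2.20 Å for C8-C5 proved 0.07 Å too short, which counts as a hit. The other forming bond comes in with N9-C6 at 2.20 Å. The forecast of 2.45 Å for N9-C6 proved 0.25 Å too long. The forecast that C8-C5 would be the shorter of the two forming bonds did not hold. How far are these from their final values? The ring of the product has C8-C5 at 1.50 Å at the product end of the path and N9-C6 at 1.42 Å.

Lengths alone leave open how much bonding has happened. By bond order is meant the Wiberg bond order in the IAO basis, by charge the IAO charge, at B3LYP-D3(BJ)/def2-SVP. The bond order of C8-C5 at the transition state, 0.30, and that of N9-C6, 0.31, are about the same. The bonds present from the start stand at C8-N3 with a bond order of 1.27 at the transition state, C5-C6 with a bond order of 2.53 and N3-N9 with a bond order of 2.26. Has charge moved between the partners? Partner A has given up 0.07 e of charge at the transition state, and partner B has taken up 0.07 e of charge at the transition state. How much of the change is done? C8-C5 has made 29% of its change in bond order at the transition state, and N9-C6 has made 28% of its change in bond order. The two forming bonds have made 28% of their change in bond order on average, with a synchronicity of 0.97 at the transition state. On the position of the saddle point along the path, the blind forecast that the transition state would be early holds: this is an early transition state.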